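`O=[C:2]1O[CH2:8][CH:6](O)[O:4]1`

Four atoms carry all the change in this step: C2, O4, C6 and C8, and at the saddle point they close up into a ring of four reacting atoms. The starting material is `O=[C:2]1O[CH2:8][CH:6](O)[O:4]1`, a five-membered cyclic carbonate with a hydroxyl group on C6. In it C2 is the carbonyl carbon, O4 is the ring oxygen that joins C2 to C6, and C8 is the methylene carbon next to C6, tied back to C2 through the other ring oxygen.

Read off the drawn structures, the changes are these. C2-O4 breaks. C6-C8 breaks as well, and that releases C6 with its hydroxyl group and O4 as `O[CH:6]=[O:4]`. C6-O4 rises to a double bond in that fragment. C8-C2 forms, so C8, C2 and the remaining ring oxygen end up in a three-membered ring, `O=[C:2]1O[CH2:8]1`. The whole step is `O=[C:2]1O[CH2:8][CH:6](O)[O:4]1>>O[CH:6]=[O:4].O=[C:2]1O[CH2:8]1`.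

For somebody who wants to know whether this carbonate falls apart this way, the question is how high the saddle point lies. A second question comes with it: what number does each level of theory attach to that same saddle point? The conventions come first: barriers are counted from the minimum at the reactant end of the path; unless something else is named they are given in electronic energy, in the gas phase, at B3LYP-D3(BJ)/def2-SVP. The saddle point and the minima on both sides were optimised at that level, and the other levels are single points on those structures.

For the climb itself, the geometry's own level yields a 94.2 kcal/mol barrier in electronic energy above the minimum at the reactant end of the path at B3LYP-D3(BJ)/def2-SVP in the gas phase. With the dispersion term left out, the calculation has a 94.1 kcal/mol barrier in electronic energy above the minimum at the reactant end of the path at B3LYP/def2-SVP//B3LYP-D3(BJ)/def2-SVP in the gas phase. The next level on these structures returns a 97.2 kcal/mol barrier in electronic energy above the minimum at the reactant end of the path at M06-2X/def2-TZVP//B3LYP-D3(BJ)/def2-SVP in the gas phase. The remaining level comes out with a 96.4 kcal/mol barrier in electronic energy above the minimum at the reactant end of the path at ωB97M-V/def2-TZVP//B3LYP-D3(BJ)/def2-SVP in the gas phase.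

What does the step cost from one end of the path to the other? The geometry's own level has a reaction energy in electronic energy between the minima at the two ends of the path at B3LYP-D3(BJ)/def2-SVP in the gas phase that comes to 36.2 kcal/mol. The single points provide a reaction energy in electronic energy between the minima at the two ends of the path at B3LYP/def2-SVP//B3LYP-D3(BJ)/def2-SVP in the gas phase that comes to 34.7 kcal/mol, then a reaction energy in electronic energy between the minima at the two ends of the path at M06-2X/def2-TZVP//B3LYP-D3(BJ)/def2-SVP in the gas phase that comes to 39.6 kcal/mol. From the remaining level comes a reaction energy in electronic energy between the minima at the two ends of the path at ωB97M-V/def2-TZVP//B3LYP-D3(BJ)/def2-SVP in the gas phase that comes to 37.9 kcal/mol.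

Now the shifts in the barrier against the geometry's own level, in the same order. On the dispersion term, at B3LYP-D3(BJ)/def2-SVP, in electronic energy, the D3(BJ) dispersion term moves the barrier, counted from the minimum at the reactant end of the path, by 0.1 kcal/mol, which counts as about the same. Going from B3LYP-D3(BJ)/def2-SVP to M06-2X/def2-TZVP//B3LYP-D3(BJ)/def2-SVP, in electronic energy in the gas phase, raises the barrier, counted from the minimum at the reactant end of the path, by 3.0 kcal/mol. Going from B3LYP-D3(BJ)/def2-SVP to ωB97M-V/def2-TZVP//B3LYP-D3(BJ)/def2-SVP, in electronic energy in the gas phase, raises the barrier, counted from the minimum at the reactant end of the path, by 2.2 kcal/mol.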